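What sits on or beside the atoms that react? The step as drawn is `C[C:6](=[CH2:1])[C:3](F)=[CH2:2].COC(=O)C[CH:9]=[O:4]>>COC(=O)C[C@H:9]1[CH2:1][C:6](C)=[C:3](F)[CH2:2][O:4]1`. In `[CH2:1]=[C:6](C)[C:3](=[CH2:2])F` the methylene ends are C1 and C2; C6, bonded to C1, holds a methyl group, and C3, bonded to C2, holds a fluorine. In `COC(=O)C[CH:9]=[O:4]` the aldehyde carbon C9 holds a methylene that carries the ester group, and O4 is the carbonyl oxygen. What must change? C1-C9 forms and C2-O4 forms, and the ring in `COC(=O)C[C@H:9]1[CH2:1][C:6](C)=[C:3](F)[CH2:2][O:4]1` has six members. C6-C3 rises to a double bond, while C1-C6, C3-C2 and C9-O4 each drop to a single bond. As drawn, from left to right, this step is a hetero-Diels-Alder reaction of a diene with a heterodienophile. The transition state on this path is endo, and its reacting atoms form a ring of six.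

How high should the climb be? The forecaster reasoned that a carbonyl dienophile would be sluggish compared with an alkene. It thought the methyl group on C6 would give the diene limited help. The forecaster judged that the fluorine on C3 would slightly dampen the diene. It reasoned that the ester-bearing carbon beside C9 would make the aldehyde carbon more electrophilic. And how far down should the step go? The forecaster argued that the strong carbonyl pi bond would leave the step releasing less energy than an all-carbon case. It expected the new ring and the substituted alkene to keep the step downhill.

Before a figure can answer these questions, its terms must be fixed: what follows is electronic energy at ωB97M-V/def2-TZVP on geometries from B3LYP-D3(BJ)/def2-SVP in the gas phase, with each barrier counted from the separated molecules, wherever nothing else is named. How high is the saddle point, then? The calculation finds a barrier of 25.7 kcal/mol at ωB97M-V/def2-TZVP//B3LYP-D3(BJ)/def2-SVP in the gas phase, in electronic energy, above the separated molecules. The blind forecast of 27.0 kcal/mol for the barrier in electronic energy above the separated molecules at ωB97M-V/def2-TZVP//B3LYP-D3(BJ)/def2-SVP in the gas phase came out 1.3 kcal/mol too high, which counts as a hit.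

What do other levels say? Level after level on the same structures (the saddle point and the minima on both sides, from B3LYP-D3(BJ)/def2-SVP), the barrier in electronic energy above the separated molecules in the gas phase reads 18.4 kcal/mol at B3LYP-D3(BJ)/def2-SVP, 23.2 kcal/mol at B3LYP-D3(BJ)/def2-TZVP, 24.7 kcal/mol at M06-2X/6-311+G(d,p), 24.7 kcal/mol at ωB97X-D/6-311+G(d,p) and 25.7 kcal/mol at ωB97M-V/def2-TZVP. Take the first comparison in that series: in electronic energy in the gas phase, the change from B3LYP-D3(BJ)/def2-SVP to B3LYP-D3(BJ)/def2-TZVP//B3LYP-D3(BJ)/def2-SVP raises the barrier, counted from the separated molecules, by 4.8 kcal/mol. The next concerns another functional: in electronic energy in the gas phase, the change from B3LYP-D3(BJ)/def2-SVP to M06-2X/6-311+G(d,p)//B3LYP-D3(BJ)/def2-SVP raises the barrier, counted from the separated molecules, by 6.3 kcal/mol. The last of these comparisons concerns a third: in electronic energy in the gas phase, the change from B3LYP-D3(BJ)/def2-SVP to ωB97X-D/6-311+G(d,p)//B3LYP-D3(BJ)/def2-SVP raises the barrier, counted from the separated molecules, by 6.3 kcal/mol.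

And the surrounding medium? Going from the gas phase to a conductor-like polarizable continuum model of acetonitrile at B3LYP-D3(BJ)/def2-SVP, in electronic energy, raises the barrier, counted from the separated molecules, by 1.7 kcal/mol. The same solvent appears once more: going from the gas phase to the SMD (solvation model based on density) continuum model of acetonitrile at B3LYP-D3(BJ)/def2-SVP, in electronic energy, raises the barrier, counted from the separated molecules, by 1.4 kcal/mol. The other solvent comes next: going from the gas phase to a conductor-like polarizable continuum model of toluene at B3LYP-D3(BJ)/def2-SVP, in electronic energy, moves the barrier, counted from the separated molecules, by 0.9 kcal/mol: the two values count as about the same. It has a second model as well: going from the gas phase to the SMD (solvation model based on density) continuum model of toluene at B3LYP-D3(BJ)/def2-SVP, in electronic energy, moves the barrier, counted from the separated molecules, by 1.0 kcal/mol: the two values count as about the same.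

Where does the step lead? The path closes with a reaction energy of -23.6 kcal/mol at ωB97M-V/def2-TZVP//B3LYP-D3(BJ)/def2-SVP in the gas phase, in electronic energy, between the minima at the two ends of the path. The geometry's own level has a reaction energy of -21.0 kcal/mol at B3LYP-D3(BJ)/def2-SVP in the gas phase, in electronic energy, between the minima at the two ends of the path. The calculation also reports a reaction energy of -28.9 kcal/mol at ωB97M-V/def2-TZVP//B3LYP-D3(BJ)/def2-SVP in the gas phase, in electronic energy, between the separate, relaxed molecules of the two sides. The blind forecast of -19.0 kcal/mol for the reaction energy in electronic energy between the separate, relaxed molecules of the two sides at ωB97M-V/def2-TZVP//B3LYP-D3(BJ)/def2-SVP in the gas phase came out 9.9 kcal/mol too high.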